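`C[C:9]1=[C:2](c2cccc(F)c2)[C@@H:4]2CC[C@H:1]1[C:7]2=[O:3]>>C[C:9]1=[CH:1]CC[CH:4]=[C:2]1c1cccc(F)c1.[C-:7]#[O+:3]`

`C[C:9]1=[C:2](Oc2ccccc2)[C@H:4]2CC[C@@H:1]1[C:7]2=[O:3]>>C[C:9]1=[CH:1]CC[CH:4]=[C:2]1Oc1ccccc1.[C-:7]#[O+:3]`

Read from left to right, both reactions drawn here are of one class: each is a cheletropic loss of carbon monoxide from a cyclic ketone to a diene.

The 3-fluorophenyl member and the phenoxy member share one skeleton: a six-membered carbon ring spanned by a one-carbon carbonyl bridge. The bridge carbon C7 carries the carbonyl oxygen O3 and is bonded to the bridgehead carbons C1 and C4. Two methylene groups link C1 and C4 on one side; on the other lies the double bond C2-C9, with C9 bonded to C1 and C2 bonded to C4. C9 bears a methyl group in both members. In each reaction two bonds break, C4-C7 and C1-C7, and no bond forms. C2-C9 drops to a single bond, while C4-C2 and C9-C1 each rise to a double bond. C7-O3 becomes the triple bond drawn for carbon monoxide. The one changed group stands on C2. The 3-fluorophenyl member has a benzene ring joined there through a ring carbon, with fluorine meta to that link; the phenoxy member has an oxygen joined to C2, and that oxygen carries an unsubstituted phenyl ring. C2 is an end of neither breaking bond. It is next to C4, an end of C4-C7, and it is an end of C4-C2 and of C2-C9. The products are carbon monoxide and a cyclohexadiene with double bonds C9-C1 and C4-C2, the methyl group on C9 and the changed group on C2.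

Both members' barriers are counted from the reactant at its lowest located minimum; no lower barrier is named where the two lie within 1.0 kcal/mol; the barriers are given in electronic energy, in the gas phase; the energies at both levels rest on the geometries optimised at B3LYP-D3(BJ)/def2-SVP. The barriers at B3LYP-D3(BJ)/def2-SVP are 36.5 kcal/mol for the 3-fluorophenyl member and 33.8 kcal/mol for the phenoxy member, a gap of 2.7 kcal/mol with the phenoxy member as the lower. At B3LYP-D3(BJ)/def2-TZVP one finds a barrier of 33.5 kcal/mol for the 3-fluorophenyl member and of 30.9 kcal/mol for the phenoxy member: the two lie 2.6 kcal/mol apart, and the phenoxy member has the lower barrier. From B3LYP-D3(BJ)/def2-SVP to B3LYP-D3(BJ)/def2-TZVP the 3-fluorophenyl member's barrier moves by -3.0 kcal/mol and the phenoxy member's by -2.9 kcal/mol: the gap (the phenoxy member's barrier less the 3-fluorophenyl member's) goes from -2.7 kcal/mol to -2.6 kcal/mol and so moves by 0.1 kcal/mol. Among 320 counted pairs that 264 reactions of the class form, the same change of level moves a barrier by 3.4 kcal/mol in the median and a pair's gap by 0.2 kcal/mol, sizes without sign; eight of ten gaps move by 0.5 kcal/mol or less; the order that is called at B3LYP-D3(BJ)/def2-SVP, in 131 pairs, stands at B3LYP-D3(BJ)/def2-TZVP in 107, is turned round in none and is too close to call in 24; the count takes in this pair too. Where a further pair of the class comes in, what the gap is at B3LYP-D3(BJ)/def2-SVP serves as the estimate at B3LYP-D3(BJ)/def2-TZVP, and eight of ten stay within 0.5 kcal/mol of that; the barriers themselves move at least twice as far: 3.4 kcal/mol in the median against 0.2 kcal/mol; what is counted is what the change of level does to a pair's gap, not the error of either level. For this pair the gap's move is 0.1 kcal/mol: within the 0.5 kcal/mol that covers eight cases of ten; and the order stands: the lower barrier is the phenoxy member's at B3LYP-D3(BJ)/def2-SVP and at B3LYP-D3(BJ)/def2-TZVP.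

How often such an estimate holds was counted on some computed cases of the class; for further cases it may hold less often.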